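`[C@@H:1]1([NH:6]Cc2ccccc2)[CH2:3][CH2:2][C@@H:8]([c:4]2c3cc(ccc3[nH]c2)C#N)[CH2:7][CH2:5]1`

The part that moves is the saturated carbon ring, C8-C7-C5-C1-C3-C2, and everything else in this molecule just rides along on it.

`[C@@H:1]1([NH:6]Cc2ccccc2)[CH2:3][CH2:2][C@@H:8]([c:4]2c3cc(ccc3[nH]c2)C#N)[CH2:7][CH2:5]1`

Quick tour of the drawing: the ring holds its substituents on opposite carbons. C8 bonds to C4, a carbon in the pyrrole half of an indole whose benzene half carries a nitrile. C1 bonds to N6, a secondary amine nitrogen with a benzyl group on it. The other ring carbons, C2, C3, C5 and C7, are plain methylene groups. The step is a cyclohexane ring passing out of its chair. The chair is the one in which C4 on C8 is equatorial and N6 on C1 is equatorial. Behind both geometries and energies stands OrbMol v2, a neural network potential.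

The forecaster began from the starting chair, judging it the best arrangement on offer: both ring substituents lay equatorial, nothing crowded the axial positions and every ring bond was staggered. Leaving that chair, the forecaster reasoned, cost mainly torsional strain, much as in bare cyclohexane, with the top of the climb at a half-chair-like geometry where ring atoms neared coplanarity and several bonds eclipsed. Only hydrogens sat on the other ring carbons, which kept the strain along the path near that of the unsubstituted ring, and in the twist-boat the substituents could rest roughly pseudo-equatorial at C8 and C1, away from any severe flagpole contact. The indole was seen as the likely source of a small penalty, as its rotation was coupled to the neighbouring ring hydrogens and those contacts changed as the ring twisted, while the flexible benzyl arm on N6 could simply swing away. The forecaster thus placed the transition region slightly above the parent value, with the aryl group resisting flattening near C8. The end minimum also went slightly above the parent twist-boat, though dispersion between the aromatic groups in the gas phase might win back a little of that. No hydrogen bond was available to help the boat, the substituents being far apart, and from all this the forecaster settled on a figure for the barrier and another for the end.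

Now the calculated path, with the forecast kept beside it. The indole on C8 and the benzyl arm on N6 stay attached throughout, with every bond of the drawing in place from start to end. The two minima are a chair and a boat-like form. The total pucker of the ring moves from 0.58 Å through 0.60 Å at the saddle point to 0.74 Å. Numbers mean gas-phase electronic energy, counted from the first minimum. Out of the chair, the path climbs over a barrier of 8.7 kcal/mol. The barrier rests on one initial conformer. The guess of 10.9 kcal/mol for the barrier turned out 2.2 kcal/mol too high. The end lies 6.5 kcal/mol above the start. The guess for the end minus the start, 6.0 kcal/mol, lay 0.5 kcal/mol too low. The potential imitates ωB97M-V in def2-TZVPD. The boat-like form then sits behind a return barrier of 2.2 kcal/mol. The opposite chair lies beyond this step and was not computed.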